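At the reactant end two molecules lie side by side as a complex: the azide `CC[N:7]=[N+:6]=[N-:3]` and the unsaturated aldehyde `CC/[CH:2]=[CH:9]/C=O`. In the azide, N7 carries the ethyl group, N6 is the middle nitrogen with the formal positive charge, and N3 is the terminal nitrogen with the formal negative charge. In the aldehyde, C2 bears an ethyl group and C9 bears the formyl group, and a double bond joins these two carbons.

What has to happen to reach `CC[N:7]1[N:6]=[N:3][C@@H:2](CC)[C@@H:9]1C=O`? The drawn product is a ring of five atoms made of N7, N6, N3, C2 and C9. N7-C9 forms and N3-C2 forms. C9-C2 drops to a single bond, and N7-N6 drops to a single bond as well. The ethyl groups and the formyl group stay where they are drawn.

The structures leave several things open. How distant are the two ends of the azide from the two alkene carbons where the bond changes begin, and what has the energy come to there? Where on the path does the transition state lie? How high is the barrier?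

Two conventions are needed for the answers. For the energies, the level is B3LYP-D3(BJ)/def2-SVP in the gas phase and the energies are given in electronic energy, unless something else is named; a barrier is counted from the complex of the two partners. For the bonds, by bond order is meant the Wiberg bond order in the IAO basis.

Now to the start of the stretch, where the thing to look at is the pair of nitrogen-carbon contacts, one at each end of the azide. In the calculation, 4% into the stretch of the path in which the bonds change, the electronic energy at B3LYP-D3(BJ)/def2-SVP in the gas phase stands at 8.8 kcal/mol above the complex of the two partners; N7-C9 is 2.56 Å long (bond order 0.05), N3-C2 is 2.56 Å long (0.07).

Does the path pass through a resting place between the reactant end and the product end? According to the computed path, the path runs in one stage.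

The next thing to look at is the top of the profile, with the same two contacts and their bond orders, now within a ring of five reacting atoms, with the formyl group s-trans to the reacting C9-C2 double bond. There, 50% into the stretch of the path in which the bonds change, the electronic energy at B3LYP-D3(BJ)/def2-SVP in the gas phase stands at 19.4 kcal/mol above the complex of the two partners; N7-C9 is 2.12 Å long (bond order 0.33), N3-C2 is 2.03 Å long (0.44).

Where does the saddle point itself stand? On the scale used for these points, the transition state lies at 48% of the stretch of the path in which the bonds change. As a verdict on its character, judged by how far the bond changes have come, the transition state is early.

How far along the stretch does each of the two new bonds reach the midpoint of its change? For the bond at the substituted nitrogen, N7-C9 is half changed at 62% of the stretch of the path in which the bonds change. For the bond at the terminal nitrogen, N3-C2 is half changed at 53% of that stretch.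

How high is the barrier, finally? The optimised saddle point corresponds to a 19.3 kcal/mol barrier in electronic energy above the complex of the two partners at B3LYP-D3(BJ)/def2-SVP in the gas phase. A single-point energy on the same geometries yields a 22.9 kcal/mol barrier in electronic energy above the complex of the two partners at ωB97M-V/def2-TZVP//B3LYP-D3(BJ)/def2-SVP in the gas phase.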